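The bonds to be made and the bonds to be broken are named by the atom labels of the reaction as drawn, `c1cc([C:4]2=[CH:9][CH2:12][CH2:5][CH:7]=[CH:10]2)ccn1.Cl[C:1]#[CH:3]>>c1cc(-[c:4]2[cH:10][cH:7][cH:5][cH:12][cH:9]2)ccn1.Cl[CH:1]=[CH2:3]`. As drawn, from left to right, this step is a transfer of two hydrogens from a cyclohexadiene to an alkyne, drawn as one step. H12-C3 and H5-C1 are the two new bonds, and H12-C12 and C5-H5 are the two that break. The cyclohexadiene `[CH:7]1=[CH:10][C:4](c2ccncc2)=[CH:9][CH2:12][CH2:5]1` has a ring of six carbons: C4, C9, C12, C5, C7 and C10. In this ring, C4-C9 and C7-C10 are double bonds, joined by the single bond C10-C4. C4 carries a pyridine ring, attached through the ring carbon opposite the nitrogen. C12 and C5 are neighbours joined by a single bond, and each bears two hydrogens: H12 is one of the pair on C12, and H5 is one of the pair on C5. The alkyne `[CH:3]#[C:1]Cl` is chloroethyne, with a triple bond C3-C1, a chlorine on C1 and one hydrogen on C3. On the product side, H12 has passed from C12 to C3, and H5 has passed from C5 to C1. C12 and C5 each carry one hydrogen there, as members of a benzene ring, and `[cH:5]1[cH:7][cH:10][c:4](-c2ccncc2)[cH:9][cH:12]1` is a pyridine with a phenyl ring on the carbon opposite the nitrogen. The other product, `[CH2:3]=[CH:1]Cl`, is chloroethene, in which C3-C1 is a double bond. C1 bears the chlorine and the former H5, and C3 bears the former H12 and the hydrogen it had in the alkyne. The energies are electronic, in the gas phase; a reaction energy is the difference between the separate, relaxed molecules of the two sides; one set of geometries, optimised at B3LYP-D3(BJ)/def2-SVP, serves both levels. The reaction energy of this step is -61.2 kcal/mol at B3LYP-D3(BJ)/def2-SVP, -57.2 kcal/mol at ωB97M-V/def2-TZVP: the reaction energy shifts by +4.0 kcal/mol. Over 46 counted steps of this class, the shift has a median of +4.2 kcal/mol, eight of ten from +3.3 kcal/mol to +5.3 kcal/mol; this step, one of those counted, lies inside that span. For a further step in this class, the class's rule gives that step's reaction energy at ωB97M-V/def2-TZVP as the one at B3LYP-D3(BJ)/def2-SVP plus 4.2 kcal/mol, with a margin of 1.1 kcal/mol, as far as that span reaches from the median; the margin is on the shift between the two levels alone, not on how accurate either level is. Applied to this step, the rule turns -61.2 kcal/mol into -57.0 kcal/mol (plus 4.2 kcal/mol), against -57.2 kcal/mol at ωB97M-V/def2-TZVP, 0.2 kcal/mol away, inside the margin; taken over unchanged, the value at B3LYP-D3(BJ)/def2-SVP would lie 4.0 kcal/mol from the one at ωB97M-V/def2-TZVP.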